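I look at what sits on the reacting atoms in `C=C/C=C/[c:7]1o[cH:3][cH:4][cH:9]1.C1COC([CH:6]=[O:8])O1>>C=C/C=C/[C@:7]12O[C@H:3]([CH:4]=[CH:9]1)[C@@H:6](C1OCCO1)[O:8]2`. C7 is a furan ring carbon beside the ring oxygen, and it carries the butadienyl arm. C3 is the other carbon beside that oxygen, and it carries a hydrogen. C4 and C9 are the two ring carbons between them. C6 is the aldehyde carbon, bonded to the dioxolane ring, and O8 is its oxygen. Two bonds form: C3-C6 and C7-O8. C6-O8 drops to a single bond. C4-C9 rises to a double bond. The step drawn here, read from left to right, is a hetero-Diels-Alder reaction of a diene with a heterodienophile.

Before any number, I take up the forecaster's reasoning. The forecaster reasoned that the furan ring would pay for losing its ring stabilization. It reasoned that the strong carbonyl pi bond would return less net energy than an all-carbon partner. It thought that the butadienyl arm would lose its conjugation with the ring. The forecaster argued that the acetal carbon would make the aldehyde a slightly better partner. It assumed that the arm would raise the donor character of the furan. The forecaster concluded that the costs would outweigh the help at the barrier. It also expected the lost ring stabilization to nearly cancel the gain from the two new bonds, so the product should end below the separated molecules.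

Now I need an energy. What follows is electronic energy at ωB97M-V/def2-TZVP on geometries from B3LYP-D3(BJ)/def2-SVP in the gas phase, with each barrier counted from the separated molecules, wherever nothing else is named. The path computed for this step runs through the exo saddle point. For the height of the saddle point, the calculation finds a 20.3 kcal/mol barrier at ωB97M-V/def2-TZVP//B3LYP-D3(BJ)/def2-SVP in the gas phase, in electronic energy, above the separated molecules. The blind forecast of 31.0 kcal/mol for the barrier in electronic energy above the separated molecules at ωB97M-V/def2-TZVP//B3LYP-D3(BJ)/def2-SVP in the gas phase lies 10.7 kcal/mol over the calculated value.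

I hold the structures fixed and go through the levels. Keeping the structures of the saddle point and of the minima on both sides as B3LYP-D3(BJ)/def2-SVP gave them, the barrier in electronic energy above the separated molecules in the gas phase is 19.6 kcal/mol at B3LYP-D3(BJ)/def2-SVP, 21.3 kcal/mol at M06-2X/6-311+G(d,p), 21.7 kcal/mol at ωB97X-D/6-311+G(d,p), 23.7 kcal/mol at ωB97X-D/def2-TZVP and 20.3 kcal/mol at ωB97M-V/def2-TZVP. I measure three of them against the geometry's own level, one at a time. Going from B3LYP-D3(BJ)/def2-SVP to M06-2X/6-311+G(d,p)//B3LYP-D3(BJ)/def2-SVP, in electronic energy in the gas phase, raises the barrier, counted from the separated molecules, by 1.7 kcal/mol. Next, going from B3LYP-D3(BJ)/def2-SVP to ωB97X-D/6-311+G(d,p)//B3LYP-D3(BJ)/def2-SVP, in electronic energy in the gas phase, raises the barrier, counted from the separated molecules, by 2.1 kcal/mol. Then, going from B3LYP-D3(BJ)/def2-SVP to ωB97X-D/def2-TZVP//B3LYP-D3(BJ)/def2-SVP, in electronic energy in the gas phase, raises the barrier, counted from the separated molecules, by 4.1 kcal/mol.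

The medium comes last. Going from the gas phase to a conductor-like polarizable continuum model of acetonitrile at B3LYP-D3(BJ)/def2-SVP, in electronic energy, lowers the barrier, counted from the separated molecules, by 1.5 kcal/mol. I turn to the other solvent. Going from the gas phase to a conductor-like polarizable continuum model of toluene at B3LYP-D3(BJ)/def2-SVP, in electronic energy, moves the barrier, counted from the separated molecules, by 0.8 kcal/mol: the two values count as about the same. One more remains. Going from the gas phase to the SMD (solvation model based on density) continuum model of toluene at B3LYP-D3(BJ)/def2-SVP, in electronic energy, moves the barrier, counted from the separated molecules, by 0.0 kcal/mol: the two values count as about the same.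

Where does the step lead? The step has a 1.0 kcal/mol reaction energy at ωB97M-V/def2-TZVP//B3LYP-D3(BJ)/def2-SVP in the gas phase, in electronic energy, between the separate, relaxed molecules of the two sides. The blind forecast of -3.0 kcal/mol for the reaction energy in electronic energy between the separate, relaxed molecules of the two sides at ωB97M-V/def2-TZVP//B3LYP-D3(BJ)/def2-SVP in the gas phase lies 4.0 kcal/mol under the calculated value. The path has a 5.2 kcal/mol reaction energy at ωB97M-V/def2-TZVP//B3LYP-D3(BJ)/def2-SVP in the gas phase, in electronic energy, between the minima at the two ends of the path. The geometry's own level gives a 14.3 kcal/mol reaction energy at B3LYP-D3(BJ)/def2-SVP in the gas phase, in electronic energy, between the minima at the two ends of the path.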